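How high is the barrier of this step, when one saddle point can be quoted as so many numbers?

Start with what sits on the reacting atoms in `CC(C)/[CH:9]=[S+:1]/[O-:3].c1cc([CH:4]=[CH2:6])cs1>>CC(C)[C@@H:9]1[S:1][O:3][CH2:6][C@@H:4]1c1ccsc1`. C9 carries an isopropyl group and one hydrogen, and it is doubly bonded to S1. S1 bears the formal positive charge, and O3 on S1 bears the negative one. C4 carries the thiophene ring, and C6 is the methylene end of the vinyl group. Two bonds form, C9-C4 and O3-C6, and a ring of five atoms closes through C9, S1, O3, C6 and C4. C9-S1 drops to a single bond, and C4-C6 drops to a single bond too.

As drawn, from left to right, this step is a 1,3-dipolar cycloaddition of a sulfine (a thiocarbonyl oxide) to an alkene.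

Before any number, ask what the structures lead one to expect. The forecaster judged the sulfine a moderate dipole. It judged the vinyl group on the thiophene only a modest partner. It expected a barrier in the middle range. The forecaster reasoned that the step would trade a carbon-carbon pi bond and a weak carbon-sulfur pi interaction for two new sigma bonds. It expected a clearly downhill step.

Now to your question. For everything below, barriers are counted from the separated molecules; unless something else is named they are given in electronic energy, in the gas phase, at ωB97M-V/def2-TZVP//B3LYP-D3(BJ)/def2-SVP. The calculation gives a barrier of 18.3 kcal/mol in electronic energy above the separated molecules at ωB97M-V/def2-TZVP//B3LYP-D3(BJ)/def2-SVP in the gas phase. The blind forecast of 16.5 kcal/mol for the barrier in electronic energy above the separated molecules at ωB97M-V/def2-TZVP//B3LYP-D3(BJ)/def2-SVP in the gas phase lies 1.8 kcal/mol under the calculated value and counts as a hit.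

That is our starting number, and the other kinds of energy stand beside it. With zero-point energy we have a barrier of 19.9 kcal/mol in electronic energy with zero-point energy above the separated molecules at ωB97M-V/def2-TZVP//B3LYP-D3(BJ)/def2-SVP in the gas phase. The enthalpy of activation is the heat content of the saddle point minus that of the separated molecules, with zero-point and thermal energy and the pressure-volume term counted in. Its value here is a barrier of 19.1 kcal/mol in enthalpy above the separated molecules at ωB97M-V/def2-TZVP//B3LYP-D3(BJ)/def2-SVP in the gas phase. Free energy brings a barrier of 33.7 kcal/mol in free energy (harmonic, 1 atm) above the separated molecules at ωB97M-V/def2-TZVP//B3LYP-D3(BJ)/def2-SVP in the gas phase. With the low modes treated after Grimme, the figure is a barrier of 34.3 kcal/mol in free energy (low modes after Grimme, 1 atm) above the separated molecules at ωB97M-V/def2-TZVP//B3LYP-D3(BJ)/def2-SVP in the gas phase. A change of standard state gives a barrier of 31.8 kcal/mol in free energy (harmonic, 1 M) above the separated molecules at ωB97M-V/def2-TZVP//B3LYP-D3(BJ)/def2-SVP in the gas phase. The same change with the Grimme treatment gives a barrier of 32.4 kcal/mol in free energy (low modes after Grimme, 1 M) above the separated molecules at ωB97M-V/def2-TZVP//B3LYP-D3(BJ)/def2-SVP in the gas phase.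

Now keep the geometries and change the level. On the geometries optimised at B3LYP-D3(BJ)/def2-SVP, the saddle point's and those of the minima on both sides, the barrier in electronic energy above the separated molecules in the gas phase comes to 6.7 kcal/mol at B3LYP-D3(BJ)/def2-SVP, 20.1 kcal/mol at B3LYP/6-31G(d), 7.3 kcal/mol at B3LYP-D3(BJ)/6-31G(d), 16.2 kcal/mol at B3LYP-D3(BJ)/def2-TZVP and 18.3 kcal/mol at ωB97M-V/def2-TZVP. Take the geometry's own level as the start: going from B3LYP-D3(BJ)/def2-SVP to B3LYP/6-31G(d)//B3LYP-D3(BJ)/def2-SVP, in electronic energy in the gas phase, raises the barrier, counted from the separated molecules, by 13.4 kcal/mol. Next, going from B3LYP-D3(BJ)/def2-SVP to B3LYP-D3(BJ)/6-31G(d)//B3LYP-D3(BJ)/def2-SVP, in electronic energy in the gas phase, moves the barrier, counted from the separated molecules, by 0.6 kcal/mol, which counts as about the same. Finally, going from B3LYP-D3(BJ)/def2-SVP to B3LYP-D3(BJ)/def2-TZVP//B3LYP-D3(BJ)/def2-SVP, in electronic energy in the gas phase, raises the barrier, counted from the separated molecules, by 9.5 kcal/mol.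

That leaves where the step leads. The step closes on a reaction energy of -23.1 kcal/mol in electronic energy between the minima at the two ends of the path at ωB97M-V/def2-TZVP//B3LYP-D3(BJ)/def2-SVP in the gas phase. The geometry's own level brings a reaction energy of -27.3 kcal/mol in electronic energy between the minima at the two ends of the path at B3LYP-D3(BJ)/def2-SVP in the gas phase. The calculation also has a reaction energy of -33.8 kcal/mol in electronic energy between the separate, relaxed molecules of the two sides at ωB97M-V/def2-TZVP//B3LYP-D3(BJ)/def2-SVP in the gas phase. The blind forecast of -31.0 kcal/mol for the reaction energy in electronic energy between the separate, relaxed molecules of the two sides at ωB97M-V/def2-TZVP//B3LYP-D3(BJ)/def2-SVP in the gas phase lies 2.8 kcal/mol over the calculated value.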